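`Fc1ccc([C:2]#[N+:7][S-:1])cc1.CC(C)(C)[C:3]#[CH:5]`

Two bonds have to be made, and none is lost entirely: C2-C5 forms, joining the carbon that bears the aryl ring to the hydrogen-bearing end of the triple bond in the other molecule, and S1-C3 forms, joining the terminal sulfur to the end of that triple bond that carries the tert-butyl group. In the same step, the drawn triple bonds C2-N7 and C5-C3 each become a double bond in the Kekulé drawing of the product.

One reactant, `Fc1ccc([C:2]#[N+:7][S-:1])cc1`, is built on a chain of three atoms, C2, N7 and S1. C2 is triply bonded to N7, N7 carries a formal positive charge, and S1 carries a formal negative charge and is bonded to N7 alone. A para-fluorophenyl ring sits on C2, with the fluorine opposite the point of attachment. None of the bonds of that ring is among those that change.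

The other reactant, `CC(C)(C)[C:3]#[CH:5]`, is tert-butylacetylene. C5 carries a single hydrogen, and C3 carries the tert-butyl group, whose central carbon holds three methyl groups.

The product, `CC(C)(C)[c:3]1[cH:5][c:2](-c2ccc(F)cc2)[n:7][s:1]1`, is an isothiazole, a five-membered ring in which sulfur and nitrogen are neighbours. Read round the ring, the labelled atoms stand in the order S1, N7, C2, C5, C3, with C3 bonded to S1 again at the end of the circuit. The sulfur-nitrogen link of the starting chain stays in place as a ring bond. The para-fluorophenyl ring stays on C2, which now has N7 and C5 as ring neighbours. The tert-butyl group stays on C3, between S1 and C5. The hydrogen stays on C5, the ring carbon that separates the two substituted carbons.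

A card of this reaction's class is counted over 41 reactions that we have computed ourselves, each with a path that joins its two ends; each is, as drawn, a 1,3-dipolar cycloaddition of a nitrile sulfide to an alkyne; all of them are computed here along the path that bonds the substituted carbon of the alkyne to the sulfur end of the dipole, and pair a nitrile sulfide with a terminal alkyne; the same holds of this reaction, which is not one of them. Energies are electronic energies at ωB97M-V/def2-TZVP//B3LYP-D3(BJ)/def2-SVP in the gas phase; a barrier counts from the separated molecules. On the card the middle eight tenths of the barriers run from 5.6 kcal/mol to 11.5 kcal/mol, around a median of 8.4 kcal/mol: that median is the estimate for this reaction. As an estimate for a member left out, the median of the others has a mean absolute error of 1.9 kcal/mol; for 44% of the members it lies within two kcal/mol. This reaction's calculated barrier is 11.3 kcal/mol. That lies inside the span of the card's middle eight tenths. At 2.9 kcal/mol too low, the estimate's miss is larger than the card's mean error of 1.9 kcal/mol. At the saddle point, for C2-C5 the card's middle eight tenths run from 2.16 Å to 2.36 Å; the median of all, 2.24 Å, is the estimate; the calculated length, 2.25 Å, lies 0.01 Å from it; for S1-C3 the card's middle eight tenths run from 2.71 Å to 3.32 Å; the median of all, 2.85 Å, is the estimate; the calculated length, 2.92 Å, lies 0.07 Å from it. Of the two forming bonds, estimate and calculation have the same one as the longer: S1-C3. The saddle point is early, judged by how far the bond changes have come.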